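The bonds that have to be made and broken are named by the labels of the reaction as drawn: `[N-:4]=[N+:1]=[O:2].CCOC(=O)/[CH:3]=[CH:6]/C>>CCOC(=O)[C@H:3]1[O:2][N:1]=[N:4][C@@H:6]1C`. As drawn, from left to right, this step is a 1,3-dipolar cycloaddition of nitrous oxide to an alkene. The new bonds on the product side are O2-C3 and N4-C6. O2-N1 drops to a single bond, and C3-C6 drops to a single bond; no pair of atoms bonded on the left comes apart on the right. On the left stands nitrous oxide, `[N-:4]=[N+:1]=[O:2]`, a chain of three atoms with N1 in the middle, double-bonded to N4 on one side and to O2 on the other. N1 bears the formal positive charge, N4 the formal negative charge, and O2 bears none. Its partner, `CCOC(=O)/[CH:3]=[CH:6]/C`, is an ethyl ester with a double bond between C3 and C6, drawn trans. C3 carries the ester group and one hydrogen; C6 carries a methyl group and one hydrogen. On the right stands a single neutral molecule, `CCOC(=O)[C@H:3]1[O:2][N:1]=[N:4][C@@H:6]1C`, whose ring of five atoms runs O2, N1, N4, C6, C3. Neither nitrogen in it bears a formal charge. C3 and C6 are both stereocentres there, each drawn with a defined configuration. All energies are electronic energies in the gas phase; one set of geometries, optimised at B3LYP-D3(BJ)/def2-SVP, serves both levels; a reaction energy is the difference between the separate, relaxed molecules of the two sides. This step's reaction energy reads 1.9 kcal/mol at B3LYP/def2-SVP and -2.6 kcal/mol at B3LYP-D3(BJ)/def2-SVP, a shift of -4.5 kcal/mol; the reaction energy's sign turns between the two levels. In this class, with 152 steps counted, the shift has its median at -5.1 kcal/mol; -6.3 kcal/mol to -3.9 kcal/mol holds eight of ten; among those counted, this step lies inside that span. Given a further step of the class, the class's rule gives its reaction energy at B3LYP-D3(BJ)/def2-SVP as the one at B3LYP/def2-SVP less 5.1 kcal/mol; the margin is 1.2 kcal/mol, that span's farthest reach from its median; that margin is on the change of level alone. This step by the rule: 1.9 kcal/mol less 5.1 kcal/mol comes to -3.2 kcal/mol, against -2.6 kcal/mol at B3LYP-D3(BJ)/def2-SVP, 0.6 kcal/mol away, inside the margin.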